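I start with the drawing: `c1(OC)c2c(c(OC[CH:3]=[CH2:1])[c:5]c1)Oc1c(O)c(C)c(cc1C=C2)OC>>COc1c[c:5]2c(c3Oc4c(cc(OC)c(c4O)C)C=Cc31)OC[C@H:3]2[CH2:1]`. C5 is a ring carbon with an open valence and no hydrogen. One ring neighbour of C5 carries a hydrogen. The other ring neighbour bears the ether oxygen of the allyl group. A single methylene separates that oxygen from C3. C3 is the inner alkene carbon, and C1 is the terminal methylene end. So I commit to the bonds. One bond forms, C3-C5. C1-C3 falls to a single bond.

In kind, the step is a five-membered ring closure by an aryl radical onto an allyl group.

I take the forecaster's line before any number. The forecaster reasoned that an aryl sigma radical is very reactive, with its unpaired electron in an in-plane orbital. In the forecaster's view the remote methoxy group and the fused framework should hardly change the barrier. The forecaster reasoned that a pi bond gives way to a stronger sigma bond and that an ordinary alkyl radical replaces a high-energy aryl radical. It expected a small electronic barrier and an early transition state. The forecaster reasoned that freezing the rotations of the allyl chain should add some free energy. It expected the forming bond to stay long. It reasoned that the short tether should pull the two carbons slightly closer than an intermolecular addition would.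

Now the geometry. I begin with the alkene, which shows C1-C3 of length 1.32 Å at the path's reactant end. The optimised structure has a C3-C5 length of 2.31 Å in the transition structure, beside C1-C3 at 1.35 Å in the transition state. The forecast of 2.33 Å for C3-C5 lay 0.02 Å too long. The new ring carries C3-C5 measuring 1.52 Å at the product end of the path, beside C1-C3 at 1.48 Å at the product end.

Next I need the energy. Gas-phase free energy (Grimme's treatment of low modes, at 298 K and 1 atm) is meant, measured from the path's first minimum. Behind both geometries and energies stands OrbMol v2, a neural network potential.

The calculation shows a 3.1 kcal/mol barrier. The blind guess of 6.5 kcal/mol for the barrier was 3.4 kcal/mol too high. I close the step with a reaction energy of -31.8 kcal/mol from start to end of the path. The barrier belongs to a single starting conformer. The potential approximates ωB97M-V with def2-TZVPD.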